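In `C[C:1]1=[CH:3]C[CH:5]=[CH:8]1.O=[N+]([O-])[C:6]#[C:9]C(F)(F)F>>C[C:1]1=[CH:8][C@@H:5]2C[C@H:3]1[C:9](C(F)(F)F)=[C:6]2[N+](=O)[O-]`, two bonds have to form, C3-C9 and C5-C6, and none has to break outright. As drawn, from left to right, this step is a Diels-Alder reaction with an alkyne as the dienophile. The left side holds two molecules. One is a methylcyclopentadiene, `C[C:1]1=[CH:3]C[CH:5]=[CH:8]1`: a five-membered carbon ring whose double bonds are C3-C1 and C8-C5, with the single bond C1-C8 between them and a methyl group on C1. The ends of this diene, C3 and C5, each carry one hydrogen. The other molecule, `O=[N+]([O-])[C:6]#[C:9]C(F)(F)F`, is an alkyne with C9-C6 as its triple bond, a trifluoromethyl group on C9 and a nitro group, formally charged on nitrogen and on one oxygen, on C6. The right side is one molecule, `C[C:1]1=[CH:8][C@@H:5]2C[C@H:3]1[C:9](C(F)(F)F)=[C:6]2[N+](=O)[O-]`, a bicyclic diene with a six-membered ring of C1, C8, C5, C6, C9 and C3, and a one-carbon bridge, the methylene of the old five-membered ring, spanning C3 and C5. C3, the diene end bonded to the methyl-bearing C1, takes the trifluoromethyl-bearing C9 as its new partner in C3-C9; C5 takes the nitro-bearing C6 in C5-C6. C3-C1 drops to a single bond, C8-C5 drops to a single bond, and C1-C8 rises to a double bond. C9-C6 is a double bond on the right side. C3 and C5 are the two bridgehead atoms, and each is drawn as a stereocentre. Energies, geometries and harmonic frequencies alike come from B3LYP-D3(BJ)/def2-SVP, gas phase; the class is one in which two molecules become one; for both reaction energies the reactant side's energy is taken off the product side's: a difference between the separate, relaxed molecules of the two sides. The electronic reaction energy of this step, -60.1 kcal/mol, becomes -55.3 kcal/mol with zero-point energy: the correction amounts to +4.8 kcal/mol. Zero-point energy is what vibrations hold even at absolute zero; two molecules end as one, so free motion has turned into further vibrations, and the product side holds more zero-point energy. Leaving the class aside and counting all 22,029 computed steps in which two molecules become one, none larger than 28 non-hydrogen atoms, around a median of +4.5 kcal/mol, four in five of the corrections lie from +3.4 kcal/mol to +5.6 kcal/mol; so a step of no known class is estimated by its electronic reaction energy plus 4.5 kcal/mol, with 1.1 kcal/mol as the margin. That margin comes from the classes counted, most of them cycloadditions, and holds less often outside them. Narrowed to this class (121 counted steps) the median correction is +4.5 kcal/mol and four in five fall between +3.7 kcal/mol and +5.2 kcal/mol; this step's own correction lies inside that range. For a further step of the class: add 4.5 kcal/mol to its electronic reaction energy to obtain the one with zero-point energy; margin 0.8 kcal/mol, that range's farthest reach from its median; it is the correction's spread that the margin measures: how accurate the reaction energy is at this level is another matter. Here the rule by the count of molecules yields -55.6 kcal/mol and the calculation -55.3 kcal/mol: a gap of 0.3 kcal/mol, inside that rule's margin of 1.1 kcal/mol. The class's rule on this step: -60.1 kcal/mol plus 4.5 kcal/mol gives -55.6 kcal/mol, 0.3 kcal/mol from the computed -55.3 kcal/mol, inside the class's margin of 0.8 kcal/mol; on this step neither rule is the closer.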